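On the left of `C[N+:2](C)([CH2:7][CH3:6])[CH-:9][c:3]1cccnc1>>[CH2:6]=[CH2:7].C[N:2](C)[CH2:9][c:3]1cccnc1`, the nitrogen N2 bears a formal positive charge and four carbon substituents: two methyl groups, an ethyl group joined through C7, and C9. C9 bears a formal negative charge, one hydrogen and a pyridine ring, which is attached through the ring carbon C3; a single ring carbon separates C3 from the ring nitrogen. As drawn, from left to right, this step is an alpha',beta elimination of a free ammonium ylide over five centres, the ylide carbon taking the beta hydrogen, giving an alkene and a tertiary amine. Five atoms take part in the drawn bond changes: C9, N2, C7, C6 and H6. They form one chain in the reactant, with N2 between C9 and C7, and C7 between N2 and C6. C6 is the methyl end of the ethyl group, and H6 is one of its three hydrogens. C7 is the methylene carbon of that group and bears two hydrogens. H6-C9 forms, H6-C6 breaks and C7-N2 breaks. C6-C7 rises to a double bond. The products are ethene, `[CH2:6]=[CH2:7]`, and the amine `C[N:2](C)[CH2:9][c:3]1cccnc1`. In the amine, C9 is a methylene carbon with the former H6 as its new hydrogen, N2 has three carbon substituents, and neither atom bears a formal charge. One level throughout, B3LYP-D3(BJ)/def2-SVP, geometries and harmonic frequencies included; 298.15 K, an ideal gas at 1 atm; in this class one molecule passes through the saddle point; each barrier is taken from the reactant at its lowest located minimum. From electronic to Gibbs free energy a barrier adds three changes: zero-point energy, thermal enthalpy, and entropy times minus the temperature. In electronic energy the barrier is 9.7 kcal/mol, in free energy 6.5 kcal/mol: this step's correction comes to -3.2 kcal/mol. 35 steps counted for the class: a median correction of -2.9 kcal/mol, four in five between -4.2 kcal/mol and -1.5 kcal/mol; this step's correction lies inside that range. With 2.9 kcal/mol taken off, the electronic barrier met the barrier in free energy within 1.4 kcal/mol in at least four of five counted steps; the same serves for a further step of the class. The rule's answer for this step is 6.8 kcal/mol, the calculated barrier 6.5 kcal/mol; they part by 0.3 kcal/mol: inside the margin.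

How often such an estimate holds was counted on some computed cases of the class; for further cases it may hold less often.

With the geometries unchanged, a better level, ωB97M-V/def2-TZVP, gives this step an electronic barrier of 18.9 kcal/mol.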